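What happens to the ring of this pyrrole, and what barrier goes with that change?

Start with the drawing, `O[c:3]1[c:7](O)[c:6](O)[nH][c:5]1O>>O[C:3]1=[C:7](O)[C:6]2(O)N[C:5]12O`: a hydroxyl group sits on each of C3, C5, C6 and C7, and the ring nitrogen, which carries a hydrogen, stands between C5 and C6. The class of this step gathers steps that start from one molecule, drawn from two public data sets and recomputed alike, in each of which, as here, a carbon-carbon bond forms, an aromatic carbon-carbon bond becomes a double bond, two aromatic carbon-carbon bonds become single bonds and two aromatic carbon-nitrogen bonds become single bonds. In the steps of one class the same bonds change and the same ones share an atom; the members have at most 9 non-hydrogen atoms.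

The reactant is one five-membered ring, which runs from the nitrogen through C5, C3, C7 and C6 and back. Written with localised double bonds, it has them at C5-C3 and C6-C7, with C3-C7 as a single bond between them. One bond forms and none breaks: C5-C6 closes across the ring, between the two carbons that flank the nitrogen. C5-C3 drops to a single bond, C6-C7 drops to a single bond, and C3-C7 rises to a double bond. The product is bicyclic: a three-membered ring of C5, C6 and the nitrogen shares the new bond with a four-membered ring of C5, C3, C7 and C6, which holds the double bond. C5 and C6 are now saturated carbons, each bearing its hydroxyl group, the nitrogen and two ring carbons. C3 and C7 each bear a hydroxyl group on the double bond.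

The geometries come from B3LYP-D3(BJ)/def2-SVP; the barriers, electronic energies in the gas phase, count from the minimum at the reactant end of the path. From B3LYP-D3(BJ)/def2-SVP to ωB97M-V/def2-TZVP this step's barrier goes from 81.0 kcal/mol to 77.1 kcal/mol: by -3.9 kcal/mol. For that change the class's median is -2.7 kcal/mol over 60 steps computed alike; eight of ten lie between -3.5 kcal/mol and -1.8 kcal/mol; this step lies under the lower end of that span. The barrier at B3LYP-D3(BJ)/def2-SVP with the class's median added came within 0.9 kcal/mol of the barrier at ωB97M-V/def2-TZVP in eight of ten or more of these steps: allow for as much on a next step of the class. Left as it stands, this step's 81.0 kcal/mol at B3LYP-D3(BJ)/def2-SVP lies 3.9 kcal/mol from its barrier at ωB97M-V/def2-TZVP; the sum with the median, 78.3 kcal/mol, is 1.2 kcal/mol off, outside the allowance. This step is one of the 60 steps counted.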